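`CCC(=O)CC[C@@H:6]([CH3:7])[O:4][C:1](SC)=[S:3]`

Take the bonds that have to be made and broken, H7-S3, H7-C7 and C6-O4, and find them in the reaction as drawn: `CCC(=O)CC[C@@H:6]([CH3:7])[O:4][C:1](SC)=[S:3]>>CCC(=O)CC[CH:6]=[CH2:7].CS[C:1](=[O:4])[SH:3]`. As drawn, from left to right, this step is a Chugaev elimination. What stands on the left? You have one molecule, a ketone with an ethyl group on one side of its carbonyl and, on the other, a two-carbon link to C6. C6 carries one hydrogen, the methyl carbon C7 and O4, and its configuration is drawn as defined. H7 is one of the three hydrogens on C7. O4 joins C6 to C1, and C1 carries a double bond to S3 and a methylthio group. What stands on the right? You have two molecules. One is the unsaturated ketone `[CH2:7]=[CH:6]CCC(=O)CC`, with C6 and C7 as its alkene carbons and a methylene end at C7. The other is `CS[C:1](=[O:4])[SH:3]`, in which C1 carries O4 as a carbonyl oxygen, S3 with the former H7 on it, and the methylthio group. Where does H7 go? H7 passes from C7 to S3. What else changes? C6-O4 breaks, C7-C6 rises to a double bond, O4-C1 rises to a double bond, and C1-S3 drops to a single bond. The comparison is of electronic energies in the gas phase; both levels are run on one set of geometries, from B3LYP-D3(BJ)/def2-SVP; by reaction energy is meant the difference between the separate, relaxed molecules of the two sides. For this step the calculation gives a reaction energy of 18.8 kcal/mol at M06-2X/def2-TZVP and of 18.1 kcal/mol at ωB97M-V/def2-TZVP: a shift of -0.7 kcal/mol. For this class (224 counted steps), the same change of level shifts the reaction energy by -0.8 kcal/mol in the median, by -1.3 kcal/mol to -0.3 kcal/mol in eight of ten; this step, one of those counted, lies inside that span. As to a further step of the class, the reaction energy at ωB97M-V/def2-TZVP is estimated as the one at M06-2X/def2-TZVP less 0.8 kcal/mol, with a margin of 0.5 kcal/mol, as far as that span reaches from the median; it is the shift's spread that the margin measures: how near either level comes to the true value is another matter; in this class the margin exceeds half of the median shift (0.5 kcal/mol against 0.8 kcal/mol): eight of ten counted steps shift the same way, by anything from -1.3 kcal/mol to -0.3 kcal/mol, so the rule gives the direction rather than the size. This step by the rule: 18.8 kcal/mol less 0.8 kcal/mol comes to 18.0 kcal/mol; the value computed at ωB97M-V/def2-TZVP is 18.1 kcal/mol, 0.1 kcal/mol away, inside the margin; the rule aside, 0.7 kcal/mol separates the value at M06-2X/def2-TZVP from the value at ωB97M-V/def2-TZVP.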